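`COC(=O)C[N+:9](=[CH2:5])[O-:8].COC(=O)C[C:7]#[CH:6]`

Notes to self on one small series. The position that varies is the group on N9, and four groups go there: (methoxycarbonyl)methyl, phenyl, ethyl and cyclopropyl. The four partners carrying N9 are `C=[N+]([O-])CC(=O)OC`, `C=[N+]([O-])c1ccccc1`, `C=[N+]([O-])CC` and `C=[N+]([O-])C1CC1`. Each of them meets the same triple-bonded partner, `C#CCC(=O)OC`, and the rest of the drawing stays put from member to member.

Write the reaction down once, for the (methoxycarbonyl)methyl member, and keep it at hand: `COC(=O)C[N+:9](=[CH2:5])[O-:8].COC(=O)C[C:7]#[CH:6]>>COC(=O)C[N:9]1[CH2:5][CH:6]=[C:7](CC(=O)OC)[O:8]1`.

Now read it through the labels. N9 carries a formal plus charge and O8 a formal minus charge. N9 is double-bonded to the methylene carbon C5 and single-bonded to O8, so C5, N9 and O8 make a chain of three atoms whose two ends both have a bond to make. On the other partner, C6 is the terminal carbon of the triple bond and C7 is the inner one, and C7 bears the short chain that ends in the methyl ester. Two bonds form: C5-C6 and O8-C7. These close a ring that runs N9, C5, C6, C7, O8 and back to N9. In the drawn product C5-N9 drops to a single bond, C6-C7 goes from triple to double, and the formal charges are gone. All four members share this, and in each the reacting atoms form a ring of five atoms at the transition state. The atoms that take up the new bonds are the same throughout as well.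

What differs, then, is one substituent on the ring atom that stands between C5 and O8. The group touches neither forming bond directly: N9 is one bond from C5 and one bond from O8, and the atom through which the group attaches is two bonds from each. By that attaching atom the members fall into two pairs. In (methoxycarbonyl)methyl and ethyl, N9 is bonded to an open-chain methylene carbon, and the chain goes on to an ester carbonyl in one and to a methyl in the other. In phenyl and cyclopropyl, N9 is bonded to a ring carbon, of a benzene ring in one and of a three-membered ring in the other. One more thing to note from the drawing: the (methoxycarbonyl)methyl member has two ester groups in all, one on each partner.

Open questions. How high is the barrier for each member? Do the two drawn pairs stay together in energy? And which other quantity changes from member to member along with the barrier?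

The setting, unless another is named: electronic energy, ωB97M-V/def2-TZVP//B3LYP-D3(BJ)/def2-SVP, the gas phase, with a barrier measured from the separated molecules.

Start with one member from each pair: the barrier in electronic energy above the separated molecules at ωB97M-V/def2-TZVP//B3LYP-D3(BJ)/def2-SVP in the gas phase for the (methoxycarbonyl)methyl member, 8.0 kcal/mol, and that for the phenyl member, 7.4 kcal/mol, are about the same. The remaining two go side by side as well: the barrier in electronic energy above the separated molecules at ωB97M-V/def2-TZVP//B3LYP-D3(BJ)/def2-SVP in the gas phase for the ethyl member, 8.6 kcal/mol, is lower than that for the cyclopropyl member, 11.3 kcal/mol. The spread comes to a range of 3.9 kcal/mol between the lowest and the highest value of the barrier in electronic energy above the separated molecules at ωB97M-V/def2-TZVP//B3LYP-D3(BJ)/def2-SVP in the gas phase in the series.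

Then one quantity at a time, starting with the energy between the two ends of the reaction. In rising order of the reaction energy in electronic energy between the separate, relaxed molecules of the two sides at ωB97M-V/def2-TZVP//B3LYP-D3(BJ)/def2-SVP in the gas phase: the (methoxycarbonyl)methyl member, -57.0 kcal/mol, and the phenyl member, -56.8 kcal/mol, about the same; the cyclopropyl member, -54.5 kcal/mol, and the ethyl member, -54.2 kcal/mol, about the same.

Does the reaction energy go along with the barrier here?

Among the four members, in every pair that differs in both, the lower barrier in electronic energy above the separated molecules at ωB97M-V/def2-TZVP//B3LYP-D3(BJ)/def2-SVP in the gas phase goes with the lower reaction energy between the separate, relaxed molecules of the two sides; in one further pair the barrier differs though the reaction energy does not.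

Next come the two forming bonds themselves. By bond order is meant the Wiberg bond order in the IAO basis, by charge the IAO charge, at B3LYP-D3(BJ)/def2-SVP.

How far along are they when the system reaches the top? The transition state is early in all four members. For the open-chain pair, on average the two forming bonds stand at 30% of their change in bond order at the transition state of the (methoxycarbonyl)methyl member, and on average the two forming bonds stand at 32% of their change in bond order at the transition state of the ethyl member. For the ring-carbon pair, on average the two forming bonds stand at 30% of their change in bond order at the transition state of the phenyl member, and on average the two forming bonds stand at 32% of their change in bond order at the transition state of the cyclopropyl member.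

How evenly do the two bonds change? The open-chain pair shows a synchronicity of 0.87 at the transition state of the (methoxycarbonyl)methyl member and a synchronicity of 0.86 at the transition state of the ethyl member. The ring-carbon pair shows a synchronicity of 0.85 at the transition state of the phenyl member and a synchronicity of 0.84 at the transition state of the cyclopropyl member.

The charges are what remains, with the members set against one another, O8 and C6 in each. The calculation opens with O8 with a charge of -0.45 e at the transition state of the (methoxycarbonyl)methyl member beside C6 with a charge of -0.26 e. Then come O8 with a charge of -0.46 e at the transition state of the phenyl member beside C6 with a charge of -0.25 e. Next stand O8 with a charge of -0.46 e at the transition state of the ethyl member beside C6 with a charge of -0.26 e. And there remain O8 with a charge of -0.46 e at the transition state of the cyclopropyl member beside C6 with a charge of -0.26 e.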